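The step as drawn is `C=C/[CH:9]=[N+:7](/C)[O-:3].C[C:2]#[C:8]C=O>>C=C[C@@H:9]1[N:7](C)[O:3][C:8](C=O)=[C:2]1C`. On the left, C9 carries a vinyl group and a hydrogen and is double-bonded to N7, which carries a methyl group and O3. N7 bears the positive formal charge and O3 the negative one. In the other reactant, C2 carries a methyl group and C8 an aldehyde group, and a triple bond joins these two carbons.

The step drawn here, read from left to right, is a 1,3-dipolar cycloaddition of a nitrone to an alkyne.

Which bonds must change? Two bonds form: C9-C2 and O3-C8. C9-N7 drops to a single bond, and the triple bond C2-C8 drops to a double bond. In the product, C9, N7, O3, C8 and C2 make up a five-membered ring, with the vinyl group on C9, the methyl group on C2 and the aldehyde group on C8.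

Where do the energies come from? The saddle point, at which the reacting atoms form a ring of five atoms, and the minima on both sides were optimised at B3LYP-D3(BJ)/def2-SVP. Every other level below is a single point on those geometries.

How high is the barrier at the level of the geometries, and what is the reaction energy? For the energies, unless something else is named, barriers are counted from the separated molecules and given in electronic energy, in the gas phase, at B3LYP-D3(BJ)/def2-SVP. The step has a barrier that comes to 9.3 kcal/mol in electronic energy above the separated molecules at B3LYP-D3(BJ)/def2-SVP in the gas phase. For the full step the calculation finds a reaction energy that comes to -43.1 kcal/mol in electronic energy between the separate, relaxed molecules of the two sides at B3LYP-D3(BJ)/def2-SVP in the gas phase.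

What does M06-2X/6-31G(d) give on those geometries? This single point yields a barrier that comes to 10.2 kcal/mol in electronic energy above the separated molecules at M06-2X/6-31G(d)//B3LYP-D3(BJ)/def2-SVP in the gas phase. For the full step it yields a reaction energy that comes to -50.3 kcal/mol in electronic energy between the separate, relaxed molecules of the two sides at M06-2X/6-31G(d)//B3LYP-D3(BJ)/def2-SVP in the gas phase. Set against B3LYP-D3(BJ)/def2-SVP, M06-2X/6-31G(d)//B3LYP-D3(BJ)/def2-SVP moves the barrier, counted from the separated molecules, by 0.9 kcal/mol: the two values count as about the same; both barriers are in electronic energy in the gas phase.

And what does ωB97X-D/def2-TZVP give? This single point yields a barrier that comes to 15.8 kcal/mol in electronic energy above the separated molecules at ωB97X-D/def2-TZVP//B3LYP-D3(BJ)/def2-SVP in the gas phase. For the full step it yields a reaction energy that comes to -42.2 kcal/mol in electronic energy between the separate, relaxed molecules of the two sides at ωB97X-D/def2-TZVP//B3LYP-D3(BJ)/def2-SVP in the gas phase. Set against B3LYP-D3(BJ)/def2-SVP, ωB97X-D/def2-TZVP//B3LYP-D3(BJ)/def2-SVP raises the barrier, counted from the separated molecules, by 6.5 kcal/mol; both barriers are in electronic energy in the gas phase.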